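In `C[C:7]1(C)[C:8](CC#N)=[CH:3][CH2:1][S:2]1(=O)=O` and its five relatives, what moves along with the barrier when the group on C8 is swapped?

Good question, and the answer starts with the drawing. The ring has five members, four carbons and one sulfur. S2 bears two oxygens and is bonded to two carbons, C7 and C1. C7 carries two methyl groups, and C1 is a methylene carbon. C7 is also bonded to C8, and C8 stands in a double bond to C3, which is bonded to C1. The group that varies sits on C8, the direct neighbour of C7, and it has no bond to sulfur. The labels are the same in all six members, so each atom keeps its name throughout.

Now look at the change itself, drawn here for the cyanomethyl member: `C[C:7]1(C)[C:8](CC#N)=[CH:3][CH2:1][S:2]1(=O)=O>>C[C:7](C)=[C:8](CC#N)[CH:3]=[CH2:1].O=[S:2]=O`. C7-S2 breaks and C1-S2 breaks, and sulfur dioxide leaves. In the same step C7-C8 rises to a double bond, C3-C1 rises to a double bond, and C8-C3 drops to a single bond. What remains is an open chain with two double bonds, with the two methyl groups still on C7 and the varied group still on C8. All six members share this change.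

The members differ in what C8 bears, and the drawings sort them into three groups. In `C[C:7]1(C)[C:8](F)=[CH:3][CH2:1][S:2]1(=O)=O`, the fluoro member, a fluorine atom sits directly on C8. Three members have an open carbon group there. In `C[C:7]1(C)[C:8](CC#N)=[CH:3][CH2:1][S:2]1(=O)=O`, the cyanomethyl member, a methylene carbon bears a cyano group. In `C[C:7]1(C)[C:8](C(F)F)=[CH:3][CH2:1][S:2]1(=O)=O`, the difluoromethyl member, the attached carbon bears two fluorines and a hydrogen, and in `C[C:7]1(C)[C:8](C(F)(F)F)=[CH:3][CH2:1][S:2]1(=O)=O`, the trifluoromethyl member, it bears three fluorines. The last two members carry a ring on C8: `CC1(C)C(C2CC2)=CCS1(=O)=O` is the cyclopropyl member and `CC1(C)C(c2ccoc2)=CCS1(=O)=O` is the 3-furyl member. The cyclopropyl group has three carbons in its ring, and the 3-furyl group has four carbons and one oxygen.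

So how high is the climb in each group? The level is ωB97M-V/def2-TZVP//B3LYP-D3(BJ)/def2-SVP in the gas phase, the energies are given in electronic energy and a barrier is counted from the reactant at its lowest located minimum, unless something else is named. Set the cyanomethyl member beside the 3-furyl member, one from each of two groups: the barrier in electronic energy above the reactant at its lowest located minimum at ωB97M-V/def2-TZVP//B3LYP-D3(BJ)/def2-SVP in the gas phase for the cyanomethyl member, 36.5 kcal/mol, and that for the 3-furyl member, 35.9 kcal/mol, are about the same. Next take the fluoro and cyclopropyl members: the barrier in electronic energy above the reactant at its lowest located minimum at ωB97M-V/def2-TZVP//B3LYP-D3(BJ)/def2-SVP in the gas phase for the fluoro member, 35.2 kcal/mol, is lower than that for the cyclopropyl member, 37.1 kcal/mol. The two members with fluorines on the attached carbon make the third pair: the barrier in electronic energy above the reactant at its lowest located minimum at ωB97M-V/def2-TZVP//B3LYP-D3(BJ)/def2-SVP in the gas phase for the difluoromethyl member, 37.0 kcal/mol, and that for the trifluoromethyl member, 37.5 kcal/mol, are about the same. Over all six, the calculation has a range of 2.3 kcal/mol between the lowest and the highest value of the barrier in electronic energy above the reactant at its lowest located minimum at ωB97M-V/def2-TZVP//B3LYP-D3(BJ)/def2-SVP in the gas phase in the series.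

With the barriers in place, we can go through other quantities one at a time, and ask of each whether it moves along with them.

Now the transition states. The charges are IAO charges and the bond orders are of Wiberg's kind, in the IAO basis, at B3LYP-D3(BJ)/def2-SVP. The transition state is central in all six members. How long is the bond from sulfur to the carbon next to C8? The optimised structures have C7-S2 at 2.24 Å at the transition state of the fluoro member, C7-S2 at 2.24 Å at the transition state of the cyclopropyl member and C7-S2 at 2.25 Å at the transition state of the 3-furyl member. Next come C7-S2 at 2.28 Å at the transition state of the cyanomethyl member and C7-S2 at 2.31 Å at the transition state of the difluoromethyl member. The trifluoromethyl member deserves a look at both carbon-sulfur bonds: C7-S2 at the transition state of the trifluoromethyl member, 2.39 Å, and C1-S2, 2.37 Å, are about the same, and C7-S2 and C1-S2 are about equally far along at the transition state of the trifluoromethyl member. Does the C7-S2 distance go along with the barrier?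

Among the six members, in every pair that differs in both, the lower barrier in electronic energy above the reactant at its lowest located minimum at ωB97M-V/def2-TZVP//B3LYP-D3(BJ)/def2-SVP in the gas phase goes with the shorter C7-S2 distance at the transition state; in two further pairs the barrier differs though that distance does not.

Now the charge on C7, the ring carbon with the two methyl groups. The calculation assigns a charge of -0.06 e on C7 at the transition state of the fluoro member, a charge of -0.02 e on C7 at the transition state of the cyclopropyl member and a charge of -0.01 e on C7 at the transition state of the 3-furyl member. Next to these stand a charge of -0.01 e on C7 at the transition state of the cyanomethyl member, a charge of 0.01 e on C7 at the transition state of the difluoromethyl member and a charge of 0.03 e on C7 at the transition state of the trifluoromethyl member. Does that charge go along with the barrier?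

Among the six members, in every pair that differs in both, the lower barrier in electronic energy above the reactant at its lowest located minimum at ωB97M-V/def2-TZVP//B3LYP-D3(BJ)/def2-SVP in the gas phase goes with the more negative charge on C7 at the transition state; in two further pairs the barrier differs though that charge does not.

Now the reaction energies. With a fluorine atom directly on C8, we arrive at a reaction energy for the fluoro member of 15.4 kcal/mol in electronic energy between the separate, relaxed molecules of the two sides at ωB97M-V/def2-TZVP//B3LYP-D3(BJ)/def2-SVP in the gas phase. With a ring on C8, the computed values are a reaction energy for the 3-furyl member of 20.0 kcal/mol in electronic energy between the separate, relaxed molecules of the two sides at ωB97M-V/def2-TZVP//B3LYP-D3(BJ)/def2-SVP in the gas phase and a reaction energy for the cyclopropyl member of 22.5 kcal/mol in electronic energy between the separate, relaxed molecules of the two sides at ωB97M-V/def2-TZVP//B3LYP-D3(BJ)/def2-SVP in the gas phase. The three open carbon groups on C8 come with a reaction energy for the cyanomethyl member of 19.9 kcal/mol in electronic energy between the separate, relaxed molecules of the two sides at ωB97M-V/def2-TZVP//B3LYP-D3(BJ)/def2-SVP in the gas phase, a reaction energy for the difluoromethyl member of 21.5 kcal/mol in electronic energy between the separate, relaxed molecules of the two sides at ωB97M-V/def2-TZVP//B3LYP-D3(BJ)/def2-SVP in the gas phase and a reaction energy for the trifluoromethyl member of 20.6 kcal/mol in electronic energy between the separate, relaxed molecules of the two sides at ωB97M-V/def2-TZVP//B3LYP-D3(BJ)/def2-SVP in the gas phase. Does the reaction energy go along with the barrier here?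

Among the six members, in every pair that differs in both, the lower barrier in electronic energy above the reactant at its lowest located minimum at ωB97M-V/def2-TZVP//B3LYP-D3(BJ)/def2-SVP in the gas phase goes with the lower reaction energy between the separate, relaxed molecules of the two sides; in one further pair the barrier differs though the reaction energy does not.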